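The ring of `COC(=O)[c:2]1[n:10][n:7][cH:9][n:6][n:8]1` holds two carbons and four nitrogens. C2 carries the ester group and stands between N8 and N10. C9 carries only a hydrogen and stands between N6 and N7. Across the triple bond of `C[C:3]#[C:1]CC`, C1 bears an ethyl group and C3 a methyl group. The step as drawn is `COC(=O)[c:2]1[n:10][n:7][cH:9][n:6][n:8]1.CC[C:1]#[C:3]C>>CC[C:1]1=[C:3](C)[C@@:2]2(C(=O)OC)[N:10]=[N:7][C@@H:9]1[N:6]=[N:8]2`.

The step drawn here, read from left to right, is a Diels-Alder reaction of an azine with an alkyne.

Two bonds form, C2-C3 and C9-C1. C2 and C9 are then linked by three two-atom bridges: C3 and C1, N10 and N7, N8 and N6. The product `CC[C:1]1=[C:3](C)[C@:2]2(C(=O)OC)[N:8]=[N:6][C@H:9]1[N:7]=[N:10]2` is drawn with double bonds at C3-C1, N10-N7 and N8-N6. The structures alone leave open the height of the barrier, the place of the transition state and the sequence of the two new bonds.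

From the structures the forecaster reasoned that both carbon-carbon bonds would close in one concerted event through a single transition state. It reasoned that the alkyne would offer no group to stabilise a zwitterion or a diradical, so that the path should run in one stage. The forecaster reasoned that the ester group would speed the reaction. An alkyne bearing only alkyl groups should slow it, and the forecaster judged the barrier from these two influences. The forecaster expected C9-C1 to change before C2-C3, reasoning from the lone hydrogen on C9 and the ester group on C2. The forecaster reasoned that a strongly exothermic step with real bond reorganisation should have a central transition state.

What follows is electronic energy at B3LYP-D3(BJ)/def2-SVP in the gas phase, with each barrier counted from the complex of the two partners, wherever nothing else is named. Here by bond order is meant the Wiberg bond order in the IAO basis.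

For C2-C3 and C9-C1, the point at 1% of the stretch of the path in which the bonds change has an electronic energy at B3LYP-D3(BJ)/def2-SVP in the gas phase of 13.2 kcal/mol above the complex of the two partners, with 2.76 Å for C2-C3 (bond order 0.05), 2.60 Å for C9-C1 (0.06).

Where along the path does the transition state lie? 43% of the stretch of the path in which the bonds change lies before the transition state. The climb to it comes out as a 23.0 kcal/mol barrier above the complex of the two partners, in electronic energy at ωB97M-V/def2-TZVP//B3LYP-D3(BJ)/def2-SVP in the gas phase. Beside it stands a 21.4 kcal/mol barrier above the complex of the two partners, in electronic energy at B3LYP-D3(BJ)/def2-SVP in the gas phase. The blind forecast of 22.0 kcal/mol for the barrier in electronic energy above the complex of the two partners at B3LYP-D3(BJ)/def2-SVP in the gas phase was 0.6 kcal/mol too high, which counts as a hit. On the position of the saddle point, the blind forecast that the transition state would be central does not hold: judged by how far the bond changes have come at the transition state, 30% on average (under 40% early, over 60% late), the transition state is early; the per cent of the stretch says where it lies on the way, which is another measure.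

Do the two carbon-carbon bonds change together or one after the other? The blind forecast that C9-C1 would change before C2-C3 along the path has the numbers leaning in its favour: they put C9-C1 ahead, though not by enough on every measure for a firm call.

Returning to C2-C3 and C9-C1, the point at 49% of the stretch of the path in which the bonds change has an electronic energy at B3LYP-D3(BJ)/def2-SVP in the gas phase of 20.8 kcal/mol above the complex of the two partners, with 2.30 Å for C2-C3 (bond order 0.31), 2.01 Å for C9-C1 (0.45).

From the point at 49% of that stretch the energy has 46.3 kcal/mol yet to fall to the minimum at the product end of the path. The calculation gives a reaction energy that comes to -25.5 kcal/mol between the minima at the two ends of the path, in electronic energy at B3LYP-D3(BJ)/def2-SVP in the gas phase. The blind forecast that the path would run in one stage holds: the path has a single stage.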